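Notes to self on the ketene plus enol case, forecast against calculation. The forecaster could see the drawn structures, the list of bonds that change, and the setting of the calculation. It could see no length, no bond order, no charge and no energy.

The structures as drawn. The reactants are `C=[C:5]=[O:2]` and `C[C:9](C)=[CH:3]O`, and the product is `C=[C:5]1[O:2][CH:3](O)[C:9]1(C)C`. C5 is the middle carbon of the ketene and O2 is its oxygen. C9 is the enol carbon with the two methyl groups, and C3 is the enol carbon with the hydroxyl group. C9-C5 forms and C3-O2 forms. C9-C3 drops to a single bond, and C5-O2 drops to a single bond. The methylene group on C5 keeps its double bond and stands outside the ring in the product. The product ring has four atoms, one of them oxygen.

Now the reasoning from the structures alone. The forecaster reasoned that C5 is the electrophilic site of the ketene and that C9 is the nucleophilic end of the enol. It therefore expected the carbon-carbon contact to be the tighter of the two at the saddle point, and it expected the carbon-oxygen contact to remain long. For the barrier, the forecaster argued that the methyl groups and the hydroxyl group should help. It also thought that building a small ring, giving up the enol's conjugation and reaching the ketene oxygen with poor overlap would cost energy, and that nothing around the molecules would help the charge separation. On the look of the transition state, the forecaster reasoned that one bond would be partly built and the other hardly at all, and that ring closure would release much energy. Its committed guess was that the transition state should be early.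

The saddle point and the energies are the RGD1 data set's: electronic energies at B3LYP-D3/TZVP in the gas phase, each side as the set optimised it, each molecule on its own. The set assigned the saddle point to this reaction with a trained classifier and reports no path followed from it at a DFT level. Bond orders (Wiberg, IAO basis) and IAO charges are ours, at B3LYP-D3(BJ)/def2-SVP on the set's geometries.

Geometry comes before energies. At the saddle point the reacting atoms form a ring of four atoms. For the carbon-carbon contact the optimised structure has C9-C5 measuring 1.66 Å at the transition state. The forecast of 2.10 Å for C9-C5 was 0.44 Å too long. The carbon-oxygen contact is the other side of the ring, with C3-O2 measuring 2.34 Å. On that distance, the forecast of 2.30 Å for C3-O2 was 0.04 Å too short, which counts as a hit.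

Bond orders next, for the same picture. The bond order of C9-C5 at the transition state, 0.73, is larger than that of C3-O2, 0.17. The other two sides of the ring show a C9-C3 bond order of 1.11 at the transition state and a C5-O2 bond order of 1.38. As shares of the whole change: C9-C5 has made 77% of its change in bond order, and C3-O2 has made 19% of its change in bond order. Averaging is worth writing down too: the two forming bonds have made 48% of their change in bond order on average. Where that puts the saddle point: the blind forecast that the transition state would be early does not hold: the saddle point is central.

Energies to close. For the balance between the two sides the calculation finds a reaction energy that comes to -7.5 kcal/mol. The way back has a reverse barrier above the product that comes to 40.8 kcal/mol. The forward direction has a barrier above the separate reactants that comes to 33.4 kcal/mol. The blind forecast of 24.0 kcal/mol for the barrier was 9.4 kcal/mol too low.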